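Question: for the addition of `C/N=N/N` to `C=CCN`, say which bonds change, and follow the step along its path up to its barrier.

Start with the groups as drawn. In `C/[N:9]=[N:5]/[NH2:7]` three nitrogen atoms stand in a chain. N9 carries a methyl group and is doubly bonded to the middle atom N5. N5 is singly bonded to N7, the terminal amino nitrogen, and H7 is one of the hydrogens on N7. In `NC[CH:3]=[CH2:4]` the carbon-carbon double bond lies between C3 and C4. C4 is an unsubstituted methylene end, and C3 carries an aminomethyl group.

The product `[H]/[N:7]=[N:5]/[N:9](C)[CH:3](CN)[CH3:4]` tells what has to happen. C3-N9 forms, which joins the methyl-bearing nitrogen to the substituted carbon of the alkene. C4-H7 forms, which turns the methylene end into a methyl group. N7-H7 breaks. In the chain of nitrogens the double bond moves over: N7-N5 rises to a double bond, and N5-N9 drops to a single bond. C3-C4 drops to a single bond as well. The reacting atoms H7, N7, N5, N9, C3 and C4 close a ring of six atoms at the transition state, so the hydrogen is handed over inside the same ring in which the carbon-nitrogen bond is made.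

Three things are open. Does the path have one stage or several? Where on it does the transition state lie? How far have the two new bonds come there?

Two conventions are needed for the numbers: bond orders are Wiberg bond orders in the IAO basis, and energies are given in electronic energy at B3LYP-D3(BJ)/def2-SVP in the gas phase, unless something else is named, and a barrier is counted from the complex of the two partners.

On the number of stages, the calculation finds that the path has a single stage.

Now walk along it from the reactant end and look at the two gaps across the ring and at the bond that still holds H7. The calculation gives that at 2% of the stretch of the path in which the bonds change the electronic energy at B3LYP-D3(BJ)/def2-SVP in the gas phase is 15.1 kcal/mol above the complex of the two partners, with C4-H7 at 2.01 Å (bond order 0.04), C3-N9 at 2.37 Å (0.09), N7-H7 at 1.03 Å (0.85).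

Next comes the position of the saddle point. According to the calculation, the transition state comes at 44% of the stretch of the path in which the bonds change, and judged by how far the bond changes have come, the transition state is central. For the two new bonds the calculation finds that C3-N9 and C4-H7 are about equally far along at the transition state.

Beyond the saddle point, look again at where H7 stands between N7 and C4 and at the distance from C3 to N9. By the calculation, at 75% of the stretch of the path in which the bonds change the electronic energy at B3LYP-D3(BJ)/def2-SVP in the gas phase is 17.9 kcal/mol above the complex of the two partners, with C4-H7 at 1.11 Å (bond order 0.84), C3-N9 at 1.79 Å (0.78), N7-H7 at 1.74 Å (0.10).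

What remains is the height of the saddle point itself. The calculation gives a barrier of 35.1 kcal/mol in electronic energy above the complex of the two partners at B3LYP-D3(BJ)/def2-SVP in the gas phase. On the same geometries it gives a barrier of 39.6 kcal/mol in electronic energy above the complex of the two partners at ωB97M-V/def2-TZVP//B3LYP-D3(BJ)/def2-SVP in the gas phase.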